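The problem as set concerns the fragmentation `[H]/N=[C:6](\[O:1]N)[NH:4][CH2:8]C>>C[CH2:8][O:1]N.N=[C:6]=[NH:4]`, in which the reactant `[H]/N=[C:6](/[NH:4][CH2:8]C)[O:1]N` gives the two products `C[CH2:8][O:1]N` and `N=[C:6]=[NH:4]`. How high is the barrier above the reactant, and which of the two breaking bonds, C8-N4 or C6-O1, is further along at the transition state? The convention for the answer is as follows. The energies are electronic energies at B3LYP-D3/TZVP in the gas phase, each side as the set optimised it, each molecule on its own: the energies and the saddle point come from the RGD1 data set, which assigned the saddle point to this reaction with a trained classifier and reports no path followed from it at a DFT level. Ours are the bond orders (Wiberg, IAO basis) and the IAO charges, at B3LYP-D3(BJ)/def2-SVP on the set's geometries.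

The solution begins with the drawn structures. In the reactant C6 carries both O1 and N4, and N4 carries the ethyl carbon C8. In the products C8 is bonded to O1, and C6 keeps N4 in a cumulated unit. C8-O1 forms, C8-N4 breaks and C6-O1 breaks. The reacting atoms C8, N4, C6 and O1 make a ring of four at the transition state.

The forecaster reasoned that an alkyl shift within a ring of four atoms should be costly, since the saturated carbon would have both partners on the same side. It thought that the new carbon-nitrogen double bond at C6 and the nucleophilic oxygen would soften this cost. The forecaster pictured the ethyl carbon roughly between its two partners with both bonds stretched, and it expected the carbon-nitrogen distance to be slightly the longer because the emerging cumulene would pull nitrogen away.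

For the height of the step the calculation gives a barrier of 84.4 kcal/mol above the reactant. On that height: the blind forecast of 48.0 kcal/mol for the barrier lies 36.4 kcal/mol under the calculated value. The balance of the two sides comes out as a 24.4 kcal/mol reaction energy. The back reaction has a reverse barrier of 60.0 kcal/mol above the separate products.

The next question is the geometry of the ring, for which the calculation gives 2.09 Å for C8-O1 and 2.32 Å for C8-N4 and 1.51 Å for C6-O1 at the transition state. On the forming bond: the forecast of 2.00 Å for C8-O1 is 0.09 Å shorter than the calculated value and counts as a hit. On the breaking bond at nitrogen: the forecast of 2.05 Å for C8-N4 is 0.27 Å shorter than the calculated value.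

The last question is how far each breaking bond has changed. According to the calculated bond orders, C8-N4 stands at 66% of its change in bond order, and C6-O1 stands at 28% of its change in bond order. On the two breaking bonds: C8-N4 is further along than C6-O1 at the transition state.

Answer: a barrier of 84.4 kcal/mol above the reactant at B3LYP-D3/TZVP; C8-N4 further along than C6-O1 at the transition state.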